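Let me look at what is drawn. Here is the first reaction, `C[C@:8]1(C[C:3]#[CH:2])[NH:7][CH2:10]1>>C[C+:8]1C[C-:3]=[CH:2][CH2:10][NH:7]1`, and here is the second reaction, `C[C@@H]1[O:1][CH2:11][CH2:4]1>>CC([O+:1]=[CH-:11])[CH3:4]`. I take them one at a time.

I start with the first reaction. What goes in is `C[C@:8]1(C[C:3]#[CH:2])[NH:7][CH2:10]1`. It is an aziridine, a three-membered ring of two carbons and one nitrogen. The ring atoms are C8, N7 and C10. N7 carries one hydrogen. C10 is a methylene. C8 carries no hydrogen at all. It holds two groups outside the ring. One is a methyl group. The other is a propargyl chain: an unlabelled methylene, then C3, then C2. C3 and C2 are joined by a triple bond, and C2 is the chain end with a single hydrogen on it.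

Now the changes. C8-C10 breaks. It is the ring bond between the two carbons, and with it the three-membered ring is gone. C2-C10 forms. The methylene C10 leaves C8 and lands on the alkyne end. N7 keeps hold of C8 on one side and of C10 on the other. I trace the new ring: C8, the chain methylene, C3, C2, C10, N7, and back to C8. I count six members. C3-C2 is drawn triple in the reactant and double in the product. What comes out is `C[C+:8]1C[C-:3]=[CH:2][CH2:10][NH:7]1`. New at the end: a formal plus charge on C8, a formal minus charge on C3, and a ring double bond where the alkyne stood. Every hydrogen stays on the atom that held it at the start. One bond forms and one bond breaks, each between two carbons.

All barriers here stand at ωB97M-V/def2-TZVP on geometries from B3LYP-D3(BJ)/def2-SVP in the gas phase; each barrier is counted from the minimum at the reactant end of the path. Temperature 298.15 K; zero-point and thermal terms from a frequency calculation at B3LYP-D3(BJ)/def2-SVP. The barrier of the first reaction, kind by kind, in kcal/mol: 83.7 (electronic energy), 81.8 (with zero-point energy), 81.4 (enthalpy), 82.5 (free energy, harmonic, 1 atm), 82.3 (free energy, low modes after Grimme, 1 M).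

On to the second reaction. What goes in is `C[C@@H]1[O:1][CH2:11][CH2:4]1`. It is an oxetane, a four-membered ring of three carbons and one oxygen. Going round: O1, C11, C4, and an unlabelled carbon that closes back to O1. The unlabelled carbon bears a methyl group and one hydrogen. C11 is bonded to O1 and is a methylene; one of its two hydrogens is H11. C4 is the other methylene, joined to C11 and to the methyl-bearing carbon.

Now the changes. C4-C11 breaks, and the ring is open. C11-H11 breaks too. C4-H11 forms. H11 passes from C11 to C4, the carbon that was its neighbour in the ring. C4 started with two hydrogens and ends with three: it is a methyl group now. The unlabelled carbon then holds two methyl groups, one hydrogen and O1, which is an isopropyl group on oxygen. C11 is left with one hydrogen and one partner, O1. C11-O1 rises to a double bond. What comes out is `CC([O+:1]=[CH-:11])[CH3:4]`. New at the end: an open chain, a formal plus charge on O1, a formal minus charge on C11. Two bonds break and one bond forms. At the saddle point three of the four named atoms form a ring, and one bond that changes lies outside it.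

The barrier of the second reaction, kind by kind, in kcal/mol: 86.1 (electronic energy), 81.8 (with zero-point energy), 81.8 (enthalpy), 82.1 (free energy, harmonic, 1 atm), 81.9 (free energy, low modes after Grimme, 1 M). Moving the standard state from 1 atm to 1 M leaves both free-energy barriers as they are: in each reaction one species goes in and one saddle point comes out. The low modes' treatment after Grimme moves the first reaction's barrier by -0.2 and the second's by -0.2 kcal/mol in the last step, apart from the standard state.

Now I lay the two drawings next to each other. Alike: each starts from a small saturated ring with one heteroatom. Each ring carries a methyl group on a carbon next to the heteroatom. Each gives up a ring bond between two carbons. Each product is drawn with one plus and one minus charge. Different: the heteroatom is nitrogen in one and oxygen in the other. The ring has three members in one and four in the other. One molecule has an alkyne, the other has single bonds throughout. One ends in a ring of six, the other in an open chain. One drawing puts the plus charge on carbon, the other on oxygen. And the atom that moves is a carbon in one, a hydrogen in the other.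

Put in terms of the atoms whose bonds change, in the second reaction a hydrogen is among the atoms whose bonds form or break, in the first reaction none is; both start from one molecule and end as one. For the aziridine whose ring carbon moves to the alkyne end, the first reaction's zero-point step, -1.9 kcal/mol, lies between the first and the last tenth of the 5,257 reactions from one molecule with no hydrogen among the atoms whose bonds form or break: median -1.9, first and last tenth -3.3 and -0.8 kcal/mol. H11 goes from C11 to C4, carbon to carbon, and among the 830 reactions from one molecule, where a hydrogen goes from carbon to carbon, the zero-point step has a median of -3.7 and its first and last tenth at -5.2 and -2.7 kcal/mol: the second reaction's, -4.3 kcal/mol, lies between these two tenths. Setting the carbon shift beside the hydrogen shift, adding zero-point energy moves the second reaction's barrier by -4.3 and the first reaction's by -1.9 kcal/mol: the second reaction's step is the lower by 2.4 kcal/mol. Counting bonds to hydrogen off the drawings, I get nine in the aziridine and eight in the oxetane; the first reaction has nine modes above 2,500 cm-1 in the reactant and nine at the saddle point; the second has eight and seven; in both the first count equals the number of bonds to hydrogen atoms. C11-H11 is the bond to hydrogen that breaks, and in the calculation the modes above 2,500 cm-1 move the first reaction's barrier by -0.5 and the second's by -4.6 kcal/mol: the second reaction's part is the lower by 4.1 kcal/mol; all other modes together move the first's by -1.4 and the second's by +0.3 kcal/mol. One drawing moves a hydrogen, the other moves carbon alone: the zero-point step is the lower where a hydrogen is among the atoms whose bonds form or break, as in 79 of 100 pairs of this kind. In the second reaction the bond to hydrogen that is being broken has lost its stiff stretch at the saddle point: that motion has become the way over the barrier; half a quantum of a stretch near 3,000 cm-1, some 4 kcal/mol, is no longer there to be paid. Back to the two drawings whole, one ring enlarged and one ring opened: in electronic energy the second reaction's barrier is the higher by 2.4 kcal/mol; in free energy (low modes after Grimme, 1 M) the two lie within 1.0 kcal/mol of each other: the gap has closed to within that mark.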